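A: How high is the barrier on this gold step?

B: Read the drawing first: `[Au+:2]<-1(<-[P:5](C)(C)C)<-[C:1](c2c(cc(c(-c3ccc(cc3)S(=O)(C)=O)c2)-c2ccccc2)[NH2:3])#[C:4]1C>>[Au:2](<-[P:5](C)(C)C)[C:1]1=[C:4]([NH2+:3]c2cc(-c3ccccc3)c(-c3ccc(S(=O)(=O)C)cc3)cc21)C`

A: Au2 holds C1 and C4 of the alkyne side-on, with the aryl ring on C1 and a methyl group on C4. The ligands on Au2 at the start include trimethylphosphine.

B: Both energies and geometries rest on OrbMol v2, a neural network potential. The aryl ring bears the amine N3 on the carbon beside the one joined to C1, along with a phenyl group and a methylsulfonylphenyl group. Only this one step of the cycle was computed. In the drawing C4-N3 forms while Au2-C4 breaks. What happens here is the closure of a five-membered ring by a neighbouring heteroatom on a gold-bound alkyne. The whole is a cation with one charge, taken without a counterion.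

B: The forecaster saw the drawing, the kind of step, the method and a note on the starting form, and no number. The forecaster took the electron-rich trimethylphosphine to make this gold cation a middling acid, with the aryl side at C1 keeping the gold and C4, bearing the methyl group, taking the nitrogen. It judged N3 a weak nucleophile, its lone pair partly shared with the ring and its donation trimmed further by the sulfonylaryl group para to it. It saw the endo closure forcing N3 to reach C4 across a strained angle while the alkyne bent, and nothing around the cation helped the ammonium charge develop, so it settled on a middling barrier. It credited the product with a new carbon-nitrogen sigma bond, a strong gold-carbon sigma bond and, mistakenly, an aromatic-type ring (the new ring is not aromatic, as N3 has no lone pair left), yet the charge sat on an ammonium nitrogen that had lost its conjugation, so it called the step modestly downhill. It reasoned that the weak nucleophile and the modest driving force pointed to a fairly central saddle point, with gold slipped toward C1.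

A: What did the calculation find?

B: OrbMol v2 aims to copy ωB97M-V/def2-TZVPD; a small network taught at that level on like steps corrected its electronic energies. The electronic energies hold no zero-point energy. The measure is gas-phase electronic energy, from the starting minimum. The path crosses a saddle point 14.1 kcal/mol above the start. The barrier comes from a single starting conformer. The step ends 7.1 kcal/mol below its start.

A: And the geometry along the way?

B: At the top C4-N3 is 2.34 Å, at the finish 1.52 Å. At the top Au2-C4 is 2.75 Å; it is 2.31 Å at the outset and 3.07 Å at the finish. Au2-C1 reads 2.11 Å at the top, against 2.31 Å at the outset and 2.07 Å at the finish. C1-C4 moves from 1.23 Å through 1.26 Å at the top to 1.33 Å. The angle Au2-C1-C4 reads 106° at the top, against 75° at the outset and 127° at the finish. The angle P5-Au2-C1 is 175° at the top and 179° at the finish. Au2-P5 is 2.30 Å at the outset, 2.30 Å at the top and 2.31 Å at the finish.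

A: How did the forecast fare?

B: The guess for the barrier, 16.0 kcal/mol, came out 1.9 kcal/mol too high. On the end minus the start the forecaster offered -8.0 kcal/mol, which is 0.9 kcal/mol too low. On C4-N3 in the transition state the forecaster said 1.95 Å, which is 0.39 Å too short. The guess for Au2-C4 at the saddle point, 2.65 Å, came out 0.10 Å too short.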